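Which bonds have to be made and broken in `O=[N+]([O-])c1ccc([C:3]2=[CH:7][C@H:6]3[C:4](=O)[O:8][C@@H:2]2[C:10](C(F)(F)F)=[CH:1]3)cc1>>O=[C:4]=[O:8].O=[N+]([O-])c1ccc(-[c:3]2[cH:2][c:10](C(F)(F)F)[cH:1][cH:6][cH:7]2)cc1`, and what margin belongs on a further step of its class?

The step drawn here, read from left to right, is a retro-Diels-Alder loss of carbon dioxide from the bicyclic adduct of a 2-pyrone and an alkyne.

C6-C4 and C2-O8 have to break, and every bond on the product side joins atoms already joined in the reactant. The reactant is a bicyclic lactone with C2 and C6 as its bridgeheads, each carrying one hydrogen. Three bridges of two atoms join these bridgeheads: C3 and C7, drawn with a double bond between them; C10 and C1, likewise drawn with a double bond; and the lactone bridge of C4 and O8, in which C4 also carries a carbonyl oxygen. Each pair of bridges makes up a six-membered ring. C3 bears a para-nitrophenyl group, C10 bears a trifluoromethyl group, and C7 and C1 each carry one hydrogen.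

The lactone bridge comes away as carbon dioxide, the first product, in which O8-C4 rises to a double bond and C4 has two double bonds to oxygen. The second product is the carbocycle of the reactant, now a benzene ring. C6-C1, C6-C7, C2-C3 and C10-C2, single in the reactant, gain double-bond character. C1-C10 and C7-C3, drawn double in the reactant, are ring bonds of the benzene ring on the product side. In this product C2 stands between the carbon that bears the nitrophenyl ring and the carbon that bears the trifluoromethyl group, which places those two groups meta to each other.

Both levels are run on one set of geometries, from B3LYP-D3(BJ)/def2-SVP; reaction energies are differences between the separate, relaxed molecules of the two sides; electronic energies in the gas phase are used throughout.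

For this step the calculation gives a reaction energy of -46.7 kcal/mol at B3LYP-D3(BJ)/def2-SVP and of -52.8 kcal/mol at B3LYP-D3(BJ)/def2-TZVP; that is a shift of -6.1 kcal/mol.

Within the class, over 367 counted steps, the shift has its median at -5.2 kcal/mol; -6.1 kcal/mol to -4.8 kcal/mol holds eight of ten; this step is among those counted and lies at the lower end of that span.

With a further step of this class in hand, the reaction energy at B3LYP-D3(BJ)/def2-TZVP is estimated as the one at B3LYP-D3(BJ)/def2-SVP less 5.2 kcal/mol, give or take 0.9 kcal/mol, as far as that span reaches from the median; what the margin covers is the shift's spread among the counted steps, not the error of either level.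

For this step the rule yields -46.7 kcal/mol less 5.2 kcal/mol, that is -51.9 kcal/mol; at B3LYP-D3(BJ)/def2-TZVP the calculation gives -52.8 kcal/mol, 0.9 kcal/mol away, inside the margin. B3LYP-D3(BJ)/def2-TZVP puts this step's reaction energy too low: on the same geometries ωB97M-V/def2-TZVP gives -44.1 kcal/mol.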